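Two bonds have to be made in `Cl[C:4]#[N+:8][O-:5].CC(C)(C)[C:3](c1ncco1)=[S:2]>>CC(C)(C)[C@:3]1(c2ncco2)[O:5][N:8]=[C:4](Cl)[S:2]1`: C4-S2 and O5-C3. No bond is drawn as breaking outright. Instead S2-C3 drops to a single bond, and C4-N8, drawn as a triple bond in the reactant, drops to a double bond.

Let us read the partners slowly. In `Cl[C:4]#[N+:8][O-:5]`, chlorine sits on C4, C4 is joined to N8, and N8 carries O5, with a positive formal charge on N8 and a negative one on O5. In `CC(C)(C)[C:3](c1ncco1)=[S:2]`, C3 is double-bonded to S2, and it also carries a tert-butyl group and a five-membered ring holding one oxygen and one nitrogen. So each end of the chain C4, N8, O5 has to meet one end of the unit S2, C3: C4 meets the sulfur, and O5 meets the carbon. As drawn, from left to right, this step is a 1,3-dipolar cycloaddition of a nitrile oxide to a thiocarbonyl group.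

On the right we have `CC(C)(C)[C@:3]1(c2ncco2)[O:5][N:8]=[C:4](Cl)[S:2]1`. There C3, O5, N8, C4 and S2 make up a five-membered ring. C4 keeps its chlorine, C3 keeps both of its substituents, and the product is drawn with one configuration at C3.

Questions stay open on the board, and we take them in turn, walking from the reactant end of the path toward the product end. Two conventions go up beside them. The level is B3LYP-D3(BJ)/def2-SVP in the gas phase and the energies are given in electronic energy, unless something else is named; a barrier is counted from the complex of the two partners. Bond orders are Wiberg bond orders in the IAO basis and charges are IAO charges.

Where on the path does the transition state lie? The transition state lies at 22% of the stretch of the path in which the bonds change.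

We now look at the pairs C4, S2 and O5, C3. 22% into the stretch of the path in which the bonds change, the electronic energy at B3LYP-D3(BJ)/def2-SVP in the gas phase stands at 4.5 kcal/mol above the complex of the two partners; C4-S2 is 2.45 Å long (bond order 0.25), O5-C3 is 2.65 Å long (0.12).

The calculation puts the climb at a barrier of 4.5 kcal/mol in electronic energy above the complex of the two partners at B3LYP-D3(BJ)/def2-SVP in the gas phase. Beside that number stands a barrier of 7.1 kcal/mol in electronic energy above the complex of the two partners at ωB97M-V/def2-TZVP//B3LYP-D3(BJ)/def2-SVP in the gas phase.

How far have the bond changes come at the transition state? Judged by how far the bond changes have come at the transition state, 18% on average (under 40% early, over 60% late), the transition state is early; the per cent of the stretch says where it lies on the way, which is another measure.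

The path has a single stage.

Do C4-S2 and O5-C3 change together or one after the other? Along the path C4-S2 changes before O5-C3. In numbers, C4-S2 is half changed at 39% of the stretch of the path in which the bonds change, and O5-C3 is half changed at 66% of that stretch.

We return to the same four atoms, C4, S2, O5 and C3. 50% into the stretch of the path in which the bonds change, the electronic energy at B3LYP-D3(BJ)/def2-SVP in the gas phase stands at 2.7 kcal/mol below the complex of the two partners; C4-S2 is 2.05 Å long (bond order 0.70), O5-C3 is 2.35 Å long (0.33).

At 50% of that stretch the path is not yet at its end: the energy there lies 34.7 kcal/mol above the minimum at the product end of the path. The calculation gives a -37.4 kcal/mol reaction energy in electronic energy between the minima at the two ends of the path at B3LYP-D3(BJ)/def2-SVP in the gas phase. For steps of this kind the more reliable ωB97M-V/def2-TZVP puts the reaction energy about 10 kcal/mol lower than B3LYP-D3(BJ)/def2-SVP does, which would make it about -47 kcal/mol for this step.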